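Hydrogen member: `[CH:8]#[N+:7][CH2-:3].C[C:4]#[C:9]c1cccc(Cl)c1>>C[C:4]1=[C:9](c2cccc(Cl)c2)[CH:8]=[N:7][CH2:3]1`

Methyl member: `C[C:8]#[N+:7][CH2-:3].C[C:4]#[C:9]c1cccc(Cl)c1>>C[C:8]1=[N:7][CH2:3][C:4](C)=[C:9]1c1cccc(Cl)c1`

Read from left to right, both reactions drawn here are of one class: each is a 1,3-dipolar cycloaddition of a nitrile ylide to an alkyne.

Same in both members: the alkyne partner, with a methyl group on C4 and a chlorophenyl ring on C9, the chlorine meta to the alkyne. Same too is the ylide backbone, a chain of three atoms: C3 is a methylene end with the formal negative charge, N7 in the middle has the formal positive charge, and C8 is triple-bonded to N7. The bond changes are shared as well. Two bonds form, C8-C9 and C3-C4, and no bond is drawn as breaking. C9-C4 drops to a double bond, and the ylide's carbon-nitrogen triple bond is drawn double in the product. C3, C4, C9, C8 and N7 close into a five-membered ring. The one thing changed is the group on C8: a hydrogen in the hydrogen member, a methyl group in the methyl member. It sits directly on a reacting atom, one that takes a new bond to C9. Each product keeps that group on C8, the ring carbon double-bonded to N7; C3 is the ring's methylene, and C4 keeps its methyl group.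

One set of geometries, from B3LYP-D3(BJ)/def2-SVP, serves both kinds of energy, and the harmonic frequencies come from there too; the level and the medium stay the same throughout: B3LYP-D3(BJ)/def2-SVP, in the gas phase; a barrier means, for both members, the height above the separated molecules; which barrier is the lower is said only for gaps over 1.0 kcal/mol; 298.15 K and 1 atm, ideal gas, are the conditions of the free energies; at the saddle point the two molecules move as one: of two molecules' translation and rotation only one molecule's is left, and the free energy counts that loss where the electronic energy does not.

In electronic energy the calculation gives 9.3 kcal/mol for the hydrogen member and 5.8 kcal/mol for the methyl member; the methyl member's is the lower by 3.5 kcal/mol.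

The barriers in free energy are 22.0 kcal/mol for the hydrogen member and 18.8 kcal/mol for the methyl member; between the two lies a gap of 3.2 kcal/mol, the methyl member being the lower.

The change from electronic energy to free energy moves the hydrogen member's barrier by +12.7 kcal/mol and the methyl member's by +13.0 kcal/mol; the methyl member's barrier less the hydrogen member's makes a gap of -3.5 kcal/mol before the change and of -3.2 kcal/mol after, a move of 0.3 kcal/mol.

Taking the counted pairs of the class together, 164 pairs of 191 reactions, a single barrier moves by a median of 12.4 kcal/mol, the gap of a pair by a median of 0.5 kcal/mol, signs left aside; eight of ten gaps stay within 1.1 kcal/mol; the order that is called in electronic energy, in 113 pairs, stands in free energy in 100, is turned round in 1 and is too close to call in 12; the count takes in this pair too.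

When a further pair of the class is taken up, what the gap is in electronic energy serves as the estimate in free energy, and eight of ten stay within 1.1 kcal/mol of that; the barriers themselves move at least twice as far: 12.4 kcal/mol in the median against 0.5 kcal/mol; how true the harmonic treatment is lies outside these numbers.

Here the gap moves by 0.3 kcal/mol, which is within the allowance of 1.1 kcal/mol; and the order stands: the lower barrier is the methyl member's in electronic energy and in free energy.

How often such an estimate holds was counted on some computed cases of the class; for further cases it may hold less often.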